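What does the step below do to the bonds between its labelled atoms, and what barrier does the calculation give for it?

The reactant is `C[S@:3](=O)[O:6][CH2:1][C:2](c1c(F)c(F)c(F)c(F)c1F)=[CH2:9]`: sulfur S3 carries a methyl group, an unlabelled oxo oxygen and O6, and O6 is joined to the methylene carbon C1. C1 is bonded to C2, which bears a pentafluorophenyl ring and a double bond to the methylene end C9. The product is `C[S@@:3](=O)([CH2:9][C:2](c1c(F)c(F)c(F)c(F)c1F)=[CH2:1])=[O:6]`: S3 carries the methyl group, the unlabelled oxygen, O6 and C9, and C2 bears the pentafluorophenyl ring, a single bond to C9 and a double bond to the methylene end C1.

The step drawn here, read from left to right, is a [2,3] rearrangement of an allyl sulfinate to an allyl sulfone.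

One bond forms and one breaks. The new bond is C9-S3, which joins the methylene end of the reactant to sulfur. C1-O6 breaks, and O6 is then bonded to sulfur alone. C2-C1 rises to a double bond, C9-C2 drops to a single bond, and O6-S3 rises to a double bond. Sulfur has three neighbours in the reactant and four in the product, where both of its oxygens are drawn doubly bonded. Neither molecule carries a formal charge as drawn. At the saddle point the reacting atoms S3, O6, C1, C2 and C9 form a ring of five atoms.

The geometries are those optimised in the gas phase, and a solvent model enters by single-point energies on them; all barriers rest on electronic energies from B3LYP-D3(BJ)/def2-SVP; every barrier is taken from the reactant at its lowest located minimum. This step has a barrier of 34.6 kcal/mol in a conductor-like polarizable continuum model of acetonitrile and one of 34.8 kcal/mol in the SMD (solvation model based on density) continuum model of acetonitrile: the change of model shifts the barrier by +0.2 kcal/mol. Looking at all 96 counted steps of this class, this change of model moves the barrier by +0.5 kcal/mol in the median; +0.3 kcal/mol to +0.9 kcal/mol covers eight of ten steps; this step, itself counted, lies below that span. When a further step of the class is taken up, the barrier in the conductor-like model of acetonitrile plus 0.5 kcal/mol serves as the estimate of the one in the SMD model of acetonitrile, in most cases within 0.4 kcal/mol (so far does the span reach from its median); the margin is on the shift alone, not on how true either model is; the margin of this class is larger than half of its median shift (0.4 kcal/mol against 0.5 kcal/mol): in eight of ten counted steps the barrier shifts the same way, by +0.3 kcal/mol at one end and +0.9 kcal/mol at the other. Worked through for this step, 34.6 kcal/mol plus 0.5 kcal/mol equals 35.1 kcal/mol; computed in the SMD model of acetonitrile, the barrier is 34.8 kcal/mol; the gap, 0.3 kcal/mol, lies inside the margin; with nothing added the gap would be 0.2 kcal/mol: on this step the rule does worse than leaving the barrier as it is; a step past the span's end nearer the median may still be inside the margin, which goes by the longer side.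

How often such an estimate holds was counted on some computed cases of the class; for further cases it may hold less often.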